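`CC(C)[CH2:4][C:7](=O)[N:9]=[N+:3]=[N-:8]`

Three bonds are made or broken here: C4-N9 forms, C4-C7 breaks and N9-N3 breaks. The starting material is the acyl azide `CC(C)CC(=O)N=[N+]=[N-]`, and the labelled reaction is `CC(C)[CH2:4][C:7](=O)[N:9]=[N+:3]=[N-:8]>>CC(C)[CH2:4][N:9]=[C:7]=O.[N:3]#[N:8]`. Read the drawing outward from the carbonyl carbon. C7 carries the oxygen, the methylene carbon C4 and N9; N9 is joined to N3, and N3 to the terminal N8. C4 carries the isopropyl group and keeps it. The products are the isocyanate `CC(C)[CH2:4][N:9]=[C:7]=O` and nitrogen `[N:3]#[N:8]`. So C4 has to leave C7 and end up on N9, the very atom that is giving up its link to N3. Two further bonds go with this: C7-N9 is drawn single in the azide and double in the isocyanate, and N3-N8 is drawn double in the azide and triple in the nitrogen molecule. The oxygen stays on C7 in the drawing, and the isopropyl end stays out of the change altogether.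

For someone planning a synthesis, the drawing leaves three things open. How high is the climb? Where along the path does the transition state lie, nearer the azide or nearer the isocyanate? And do these bonds change together, or one after the other?

For everything that comes next, the level is B3LYP-D3(BJ)/def2-SVP in the gas phase and the energies are given in electronic energy, unless something else is named; a barrier is counted from the minimum at the reactant end of the path. The bond orders are of Wiberg's kind, in the IAO basis.

Start at the top of the climb. The transition state lies at 25% of the stretch of the path in which the bonds change. Look there at the three bonds that are made or broken, and at how much of each stands: the new contact C4-N9, the old C4-C7, and N9-N3, which ties the end of the azide to the rest. 25% into the stretch of the path in which the bonds change, the electronic energy at B3LYP-D3(BJ)/def2-SVP in the gas phase stands at 35.5 kcal/mol above the minimum at the reactant end of the path; C4-N9 is 2.18 Å long (bond order 0.17), C4-C7 is 1.59 Å long (0.78), N9-N3 is 1.81 Å long (0.46). The climb comes out as a barrier in electronic energy above the minimum at the reactant end of the path at B3LYP-D3(BJ)/def2-SVP in the gas phase that comes to 35.5 kcal/mol. Beside it stands a barrier in electronic energy above the minimum at the reactant end of the path at ωB97M-V/def2-TZVP//B3LYP-D3(BJ)/def2-SVP in the gas phase that comes to 26.9 kcal/mol. Judged by how far the bond changes have come, the transition state is early.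

Which bond has moved furthest at that point? At the transition state, N9-N3 is further along than C4-N9, and at the transition state, N9-N3 is further along than C4-C7.

Next comes the sequence along the whole path. The path runs in one stage. Along the path C4-N9 lags behind N9-N3, and along the path C4-C7 lags behind N9-N3. Each of the three bonds can be placed on that stretch. N9-N3 reaches half of its change at 16% of the stretch of the path in which the bonds change, C4-C7 reaches half of its change at 46% of that stretch, and C4-N9 reaches half of its change at 52% of that stretch.

That leaves the product end of the path, the isocyanate side. Is C4 on N9 there, is C4-C7 gone, and has the nitrogen molecule left? 98% into the stretch of the path in which the bonds change, the electronic energy at B3LYP-D3(BJ)/def2-SVP in the gas phase stands at 25.6 kcal/mol below the minimum at the reactant end of the path; C4-N9 is 1.51 Å long (bond order 0.89), C4-C7 is 2.12 Å long (0.06), N9-N3 is 2.74 Å long (0.01).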